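I take the reaction as drawn: `C=[C:2](C)/[N+:6](=N\O)[O-:1]>>C=[C:2](C)[O:1]/[N:6]=N/O`. The forecaster thought of a simple migration on seeing it: the carbon C2 would leave N6 and be captured by the neighbouring oxygen O1. I check that against the drawing. In the reactant, C2 carries a methylene end and a methyl group, and it is bonded to N6. N6 carries a formal positive charge, and O1 carries a formal negative charge. N6 is also double-bonded to a second nitrogen, and that nitrogen bears the hydroxyl group. In the product, C2 is bonded to O1, and O1 is bonded to N6. C2-O1 forms and C2-N6 breaks. The methylene end, the methyl group, the nitrogen-nitrogen double bond and the hydroxyl group appear on both sides. The product has no formal charges.

I follow the forecaster's reasoning step by step. The forecaster pictured C2 sitting above the nitrogen-oxygen bond, roughly equidistant from both atoms. It reasoned that this kind of migration would be costly. It argued that the carbon would have to give up bonding to nitrogen before gaining much from oxygen. The forecaster expected poor overlap at both partial bonds in so small a ring. Some help should come from the charges: O1 should be nucleophilic, and N6 should be a good leaving centre. The forecaster expected the double bond and the methyl group at C2 to stabilise a partial positive charge there, but was mistaken about the double bond, since C2 is vinylic, not allylic. It reasoned that a full carbon-nitrogen single bond would still have to break. It assumed that no strong conjugative relief would be available at the saddle point. The forecaster inferred a figure for the barrier from this balance of cost and help. It pictured a symmetric bridge, with both partial bonds stretched to a similar length. It expected the breaking bond to be slightly the longer of the two. The forecaster concluded that this symmetric bridging would place the transition state centrally.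

Now I turn to the calculation, one question at a time. What kind of path do I have? The path has a single stage. At the saddle point, the calculation finds a single imaginary frequency of 765i cm-1.

I need a convention for the energies. Unless something else is named, an energy here is an electronic energy at ωB97M-V/def2-TZVP on geometries from B3LYP-D3(BJ)/def2-SVP in the gas phase, and a barrier is counted from the minimum at the reactant end of the path. Now I ask how high the climb is. With the saddle point and the minima on both sides kept as optimised at B3LYP-D3(BJ)/def2-SVP, the barrier in electronic energy above the minimum at the reactant end of the path in the gas phase comes to 49.6 kcal/mol at B3LYP-D3(BJ)/def2-SVP, 47.9 kcal/mol at M06-2X/def2-TZVP and 47.5 kcal/mol at ωB97M-V/def2-TZVP. The blind forecast of 44.0 kcal/mol for the barrier in electronic energy above the minimum at the reactant end of the path at ωB97M-V/def2-TZVP//B3LYP-D3(BJ)/def2-SVP in the gas phase lies 3.5 kcal/mol under the calculated value. For the whole step, I note a reaction energy in electronic energy between the minima at the two ends of the path at ωB97M-V/def2-TZVP//B3LYP-D3(BJ)/def2-SVP in the gas phase that comes to -18.0 kcal/mol.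

Next comes the geometry, starting with the bond that forms. The optimised saddle point has C2-O1 measuring 1.76 Å at the transition state. The forecast of 1.88 Å for C2-O1 is 0.12 Å longer than the calculated value and counts as a hit. The path ends with C2-O1 measuring 1.39 Å at the product end of the path.

I move to the bond that breaks. The path starts with C2-N6 measuring 1.48 Å at the reactant end of the path, and the saddle point has C2-N6 measuring 1.63 Å at the transition state. The forecast of 1.95 Å for C2-N6 is 0.32 Å longer than the calculated value. The guess that the breaking bond would be the longer of the two does not hold: C2-N6 is shorter than C2-O1 at the saddle point.

I also want to know how the two bonds share the motion across the saddle. C2-O1 makes up 72% of the stretching of the two forming and breaking bonds in the imaginary mode, and C2-N6 makes up 28% of the stretching of the two forming and breaking bonds in the imaginary mode.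

Now I look at the electrons, and I need one more convention. Charges are IAO charges and bond orders are Wiberg bond orders in the IAO basis, at B3LYP-D3(BJ)/def2-SVP. I take the three reacting atoms in turn, each beside its own starting value. For the nitrogen, I compare N6 with a charge of 0.35 e at the reactant end of the path with N6 with a charge of 0.14 e at the transition state. For the migrating carbon, I put C2 with a charge of 0.08 e at the reactant end of the path next to C2 with a charge of 0.23 e at the transition state. For the oxygen, I set O1 with a charge of -0.45 e at the reactant end of the path against O1 with a charge of -0.36 e at the transition state.

One question remains: where on the path does the saddle point stand? I start from the bonds themselves. The saddle point has a bond order of 0.42 for C2-O1 and a bond order of 0.60 for C2-N6. C2-O1 has made 38% of its change in bond order, and C2-N6 has made 33% of its change in bond order. The two forming and breaking bonds have made 36% of their change in bond order on average. The two bonds also show a synchronicity of 0.93 at the transition state. The blind forecast that the transition state would be central does not hold: this is an early transition state.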